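Note to self, bonds to track: in `c1coc([N:7]=[C:10]=[N:4]c2ncco2)n1.[O:3]=[CH:2][OH:6]>>c1coc([NH:7]/[C:10](=[N:4]/c2ncco2)[O:3][CH:2]=[O:6])n1` the bonds N7-H6 and C10-O3 have to form, and O6-H6 has to break. As drawn, from left to right, this step is an addition of a carboxylic acid to a carbodiimide over a ring of six, giving the O-acylisourea.

Reading the labels off both sides. In the carbodiimide `[C:10](=[N:7]c1ncco1)=[N:4]c1ncco1`, C10 is bonded to N7 and N4 by double bonds, and each of these nitrogens carries a five-membered ring holding one oxygen and one nitrogen. In the acid `[O:3]=[CH:2][OH:6]`, C2 carries the doubly bonded O3 and also O6, which holds H6. Watch the labels here: the oxygen that attaches to C10 is O3, the doubly bonded one, and the oxygen that gives up its hydrogen is O6. H6 ends up on N7. N7-C10 drops to a single bond. O3-C2 drops to a single bond. C2-O6 rises to a double bond. In the product `[O:6]=[CH:2][O:3]/[C:10](=[N:4]\c1ncco1)[NH:7]c1ncco1` the two oxygens have swapped roles: O3 now bridges C2 and C10, and O6 is the carbonyl oxygen.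

That covers the structures; energies need a level. The saddle point and the minima on both sides were optimised at B3LYP-D3(BJ)/def2-SVP in gas phase. Each other level here is a single point on those structures: B3LYP-D3(BJ)/6-31G(d), with another basis set, and M06-2X/def2-TZVP, with another functional and another basis set.

Questions to keep open: how high is the barrier at each of these levels? How far apart do the numbers lie? What is the reaction energy at each? Unless the sentence names something else, read every energy as electronic energy at B3LYP-D3(BJ)/def2-SVP in the gas phase and every barrier as measured from the separated molecules.

Shift first, then the absolute values. Going from B3LYP-D3(BJ)/def2-SVP to M06-2X/def2-TZVP//B3LYP-D3(BJ)/def2-SVP, in electronic energy in the gas phase, raises the barrier, counted from the separated molecules, by 6.5 kcal/mol. Now the barriers themselves, with the geometry's own level at the head of the list. Level after level on the same structures (the saddle point and the minima on both sides, from B3LYP-D3(BJ)/def2-SVP), the barrier in electronic energy above the separated molecules in the gas phase reads 6.0 kcal/mol at B3LYP-D3(BJ)/def2-SVP, 7.0 kcal/mol at B3LYP-D3(BJ)/6-31G(d) and 12.5 kcal/mol at M06-2X/def2-TZVP.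

Now the two ends of the step, the product against the starting molecules, in the same run of levels. The calculation assigns the step a -18.9 kcal/mol reaction energy between the separate, relaxed molecules of the two sides, in electronic energy at B3LYP-D3(BJ)/def2-SVP in the gas phase. Next in the run comes a -19.6 kcal/mol reaction energy between the separate, relaxed molecules of the two sides, in electronic energy at B3LYP-D3(BJ)/6-31G(d)//B3LYP-D3(BJ)/def2-SVP in the gas phase. The third entry is a -15.5 kcal/mol reaction energy between the separate, relaxed molecules of the two sides, in electronic energy at M06-2X/def2-TZVP//B3LYP-D3(BJ)/def2-SVP in the gas phase.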